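How far apart do the two sides of this step lie, and what changes between them?

Let us start from the drawing, the reaction `C[C:4]#[N+:3][C-:8](c1c(F)c(F)c(F)c(F)c1F)[CH:7]=[CH2:9]>>C[C:4]1=[N:3][C:8](c2c(F)c(F)c(F)c(F)c2F)=[CH:7][CH2:9]1`. As drawn, from left to right, this step is a 1,5-electrocyclisation of a C-vinyl nitrile ylide.

On the left stands one open-chain molecule, `[CH2:9]=[CH:7][C-:8]([N+:3]#[C:4]C)c1c(F)c(F)c(F)c(F)c1F`, and on the right one cyclic molecule, `C[C:4]1=[N:3][C:8](c2c(F)c(F)c(F)c(F)c2F)=[CH:7][CH2:9]1`. Look at the two carbons that become joined. C4 is the nitrile carbon of the left-hand molecule, and it bears a methyl group. C9 is the terminal methylene carbon of the vinyl group, attached through C7 to C8. C8 also carries the pentafluorophenyl ring. The left-hand molecule has two formal charges, plus on N3 and minus on C8, and the right-hand molecule has none.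

C4-C9 forms, and it closes a five-membered ring of C4, N3, C8, C7 and C9. No connection between atoms is gone on the product side. C4-N3, triple on the left, drops to a double bond. C7-C9, double on the left, drops to a single bond. C8-C7, single on the left, rises to a double bond. In the product the methyl group sits on the imine carbon C4, the pentafluorophenyl ring sits on the alkene carbon C8, and C9 is the methylene group of the ring.

A single level serves throughout, B3LYP-D3(BJ)/def2-SVP in the gas phase, for geometries and harmonic frequencies too; in this class one molecule becomes another; a reaction energy here is the product side's energy less the reactant side's, taken between the reactant and the product, each at its lowest located minimum; each species counts as an ideal gas at 1 atm, 298.15 K. The correction of this step is +3.3 kcal/mol: its reaction energy is -41.8 kcal/mol in electronic energy and -38.5 kcal/mol in free energy. Zero-point energy and thermal enthalpy give +0.9 kcal/mol of the correction, the entropy term +2.4 kcal/mol. Over 14,077 computed steps of every class in which one molecule becomes another (up to 26 non-hydrogen atoms), the corrections centre on a median of 0.0 kcal/mol, with four in five between -1.7 kcal/mol and +2.8 kcal/mol; without a class to go by, the estimate is the electronic reaction energy itself, give or take 2.8 kcal/mol. In this class by itself 99 steps are counted: a median correction of +3.4 kcal/mol, with four in five from +2.6 kcal/mol to +4.0 kcal/mol; the step told here stands inside that range. Knowing the class sharpens the estimate: add 3.4 kcal/mol to the electronic reaction energy of a further step to reach the one in free energy, margin 0.8 kcal/mol (how far that range reaches from its median); the two margins come from how far the corrections scatter; the error of the level itself is in neither. This step by the coarser rule: -41.8 kcal/mol unchanged, against -38.5 kcal/mol from the calculation, a gap of 3.3 kcal/mol, outside that rule's margin of 2.8 kcal/mol. By the class's rule the estimate is -41.8 kcal/mol plus 3.4 kcal/mol, or -38.4 kcal/mol: a gap of 0.1 kcal/mol to the computed -38.5 kcal/mol, inside that rule's margin of 0.8 kcal/mol; the nearer estimate is the class's. With the geometries unchanged, a better level, ωB97M-V/def2-TZVP, gives this step an electronic reaction energy of -51.7 kcal/mol.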